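`O=C[C:1]([CH:2]=[CH2:7])=[CH2:3].C[C:5](c1ccccc1)=[S:9]>>C[C@:5]1(c2ccccc2)[CH2:3][C:1](C=O)=[CH:2][CH2:7][S:9]1`

`N#C[C:1]([CH:2]=[CH2:7])=[CH2:3].C[C:5](c1ccccc1)=[S:9]>>C[C@:5]1(c2ccccc2)[CH2:3][C:1](C#N)=[CH:2][CH2:7][S:9]1`

One class holds both reactions shown: taken from left to right as drawn, either one is a hetero-Diels-Alder reaction of a diene with a thiocarbonyl compound.

One thing separates the two drawings: the group on C1, a formyl group in the formyl member and a cyano group in the cyano member. In each member the left-hand side has two molecules. One is a diene with four carbons in a row, C3, C1, C2 and C7: double bonds join C3 to C1 and C2 to C7, and C1 carries the varied group. The other is the thiocarbonyl compound, the same molecule in both members, in which C5 bears a methyl group and a phenyl group and is double-bonded to the sulfur S9.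

The right-hand side has one molecule, a six-membered ring made of C5, C3, C1, C2, C7 and S9. Two new bonds stand there that the left-hand side lacks: C3-C5 forms, and C7-S9 forms. Three double bonds are gone: C3-C1 drops to a single bond, C2-C7 drops to a single bond, and C5-S9 drops to a single bond. In the same reaction, C1-C2 rises to a double bond. These bond changes are the same in both members.

The varied group stands on C1 on both sides, directly on an atom whose bonds change. On the left-hand side, C1 is an inner carbon of the diene, next to the C3 end. On the right-hand side, C1 is a ring carbon of the new double bond, next to C3, the ring carbon bonded to C5.

One definition serves both members: right-hand side less left-hand side, taken between the separate, relaxed molecules of the two sides; lower means more negative or less positive, and a lower member is named only where the two differ by more than 1.0 kcal/mol; what is compared throughout is the electronic reaction energy in the gas phase; the four numbers rest on the structures optimised at B3LYP-D3(BJ)/def2-SVP.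

At B3LYP-D3(BJ)/def2-SVP the reaction energy of the formyl member is -39.8 kcal/mol and that of the cyano member -37.0 kcal/mol; the difference comes to 2.8 kcal/mol, and the lower value belongs to the formyl member.

For the reaction energy at ωB97M-V/def2-TZVP the calculation returns -43.6 kcal/mol for the formyl member and -40.5 kcal/mol for the cyano member; the difference comes to 3.1 kcal/mol, and the lower value belongs to the formyl member.

Subtracting the formyl member's reaction energy from the cyano member's gives the energy of a formal exchange: the cyano member's reaction forwards, the formyl member's backwards.

Putting ωB97M-V/def2-TZVP in place of B3LYP-D3(BJ)/def2-SVP shifts the formyl member's reaction energy by -3.8 kcal/mol and the cyano member's by -3.5 kcal/mol; with its sign, the difference is +2.8 kcal/mol before and +3.1 kcal/mol after the change, 0.3 kcal/mol apart.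

From 54 reactions of this class 32 pairs were formed and counted: the median sizes are 3.8 kcal/mol for the shift of a reaction energy and 0.5 kcal/mol for the change of a difference; in eight pairs out of ten the change stays at 1.1 kcal/mol or less; for the 26 pairs that can be ranked at B3LYP-D3(BJ)/def2-SVP, the ranking at ωB97M-V/def2-TZVP is the same in 22, reversed in 1 and too close to call in 3; the pairs counted for the class include this pair.

In the case of one more pair from this class, no correction is applied: the difference at B3LYP-D3(BJ)/def2-SVP is taken over at ωB97M-V/def2-TZVP, and eight times out of ten that misses by 1.1 kcal/mol or less; in 22 of the 26 ranked pairs the lower member stays the same; single reaction energies are shifted at least twice as much, 3.8 kcal/mol against 0.5 kcal/mol in the median; whether either level is right in itself, these counts do not say.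

This pair: a change of 0.3 kcal/mol in the difference, within the 1.1 kcal/mol that covers eight pairs in ten; the ranking is the same both times: the formyl member lies lower at B3LYP-D3(BJ)/def2-SVP and at ωB97M-V/def2-TZVP.

How often such an estimate holds was counted on some computed cases of the class; for further cases it may hold less often.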